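On seeing the structures, the forecaster thought of an alkyl group that would shift from nitrogen to the neighbouring oxygen within one molecule. The reactant `[H]/N=C(\C)[N+:3]([O-:8])(O)[CH2:9]C` carries a formal positive charge on N3 and a formal negative charge on O8, and the methylene carbon C9 of the ethyl group is bonded to N3. In the product `[H]/N=C(\C)[N:3](O)[O:8][CH2:9]C` the same carbon is bonded to O8, and neither atom bears a formal charge. Between the two drawings C9-N3 breaks and C9-O8 forms, so the three reacting atoms make a three-membered ring at the saddle point.

The forecaster pictured C9 as a bridge over the nitrogen-oxygen bond, with a partial bond to each heavy atom. It reasoned that a saturated carbon would be poorly suited to such a bridge, since one orbital lobe would have to serve two close neighbours. The forecaster argued that the loss of charge separation and the new carbon-oxygen bond should supply a driving force. It reasoned that the hydroxyl group on the nitrogen would weaken the departing bond somewhat. The barrier was nevertheless expected to stand above those of ordinary polar rearrangements. On geometry, the forecaster reasoned that a carbon bridging so short a bond should sit almost symmetrically, so that both partial bonds would come out alike in length. A central transition state was therefore expected.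

The geometry of the saddle point comes first in the calculation, which gives 2.02 Å for C9-O8 and 1.95 Å for C9-N3 at the transition state. A word on definitions is needed here: by bond order is meant the Wiberg bond order in the IAO basis, by charge the IAO charge, at B3LYP-D3(BJ)/def2-SVP on the data set's geometries. The calculation assigns the migrating carbon a C9-O8 bond order of 0.32 at the transition state and a C9-N3 bond order of 0.38. On how much of its change each bond has made: C9-O8 stands at 30% of its change in bond order, and C9-N3 stands at 58% of its change in bond order. C9-N3 is further along than C9-O8 at the transition state. For the pair as a whole, the two forming and breaking bonds have made 44% of their change in bond order on average at the transition state. The charges on the three ring atoms are given as 0.18 e on N3, 0.02 e on C9 and -0.56 e on O8.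

The remaining question is the height of the saddle point. For the energies, the level is B3LYP-D3/TZVP in the gas phase and the energies are given in electronic energy, unless something else is named; a barrier is counted from the reactant as the data set optimised it on its own. Bond orders and charges are ours, at B3LYP-D3(BJ)/def2-SVP on the geometries of the RGD1 data set; the energies are that set's own, at B3LYP-D3/TZVP; the set assigned the saddle point to this reaction with a trained classifier, and it reports no path followed from it at a DFT level. For the forward direction the calculation gives a 66.7 kcal/mol barrier in electronic energy at B3LYP-D3/TZVP in the gas phase (above the reactant as the data set optimised it on its own). The balance of the two sides is given as a reaction energy of -4.4 kcal/mol in electronic energy at B3LYP-D3/TZVP in the gas phase (between the molecules of the two sides, each as the data set optimised it on its own). For the back reaction the calculation gives a reverse barrier of 71.2 kcal/mol in electronic energy at B3LYP-D3/TZVP in the gas phase (above the product as the data set optimised it on its own).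

The verdicts can now be set out item by item. On the forming bond: the blind forecast of 2.02 Å for C9-O8 at the transition state was exactly right, which counts as a hit. On the breaking bond: the forecast of 2.05 Å for C9-N3 was 0.10 Å too long, which counts as a hit. On the position of the saddle point: the blind forecast that the transition state would be central holds: the transition state is central. On the barrier: the blind forecast of 39.0 kcal/mol for the barrier in electronic energy at B3LYP-D3/TZVP in the gas phase (above the reactant as the data set optimised it on its own) was 27.7 kcal/mol too low.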